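On seeing `C/[CH:3]=[CH:6]\[CH2:2][O:9]/[CH:1]=[CH:4]/c1cccc(Cl)c1>>C[C@@H:3]([CH:6]=[CH2:2])[C@@H:4](c1cccc(Cl)c1)[CH:1]=[O:9]` the forecaster pictured a cyclic array of six atoms: C3, C6, C2, O9, C1 and C4. The step drawn here, read from left to right, is a Claisen-type [3,3]-sigmatropic rearrangement of an allyl vinyl or allyl aryl ether, sulfide or amine. In the drawn reactant O9 links C2 of the allyl part to C1 of the vinyl part. C4 bears the chlorophenyl ring, and C3 bears the methyl group. C4-C3 forms and O9-C2 breaks. C1-O9 rises to a double bond, and C2-C6 rises to a double bond as well. C4-C1 drops to a single bond, and C6-C3 drops to a single bond. The product therefore has a carbonyl group at C1 and a vinyl group on C3.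

The forecaster reasoned that a boat array should cost more than a chair array. The chlorophenyl ring was expected to lose its conjugation with the enol ether double bond as C4 pyramidalizes, and that loss should raise the barrier. The forecaster mistakenly thought that the methyl group and the aryl group would sit near one another in the boat, and that this closeness would add to the cost; with the drawn alkene geometries, each group in a boat eclipses a hydrogen instead. The forecaster concluded that the free energy barrier would lie above the value for a chair. For the geometry, the forecaster expected the oxygen-carbon bond to be clearly stretched at the saddle point. The forecaster expected the new carbon-carbon distance to stay long, and it reasoned that the aryl and methyl groups would push that distance further out. The forecaster judged that the chain would look neither like the reactant nor like the product, and it concluded that the transition state would be central.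

How high is the climb through this saddle point? Here the level is ωB97M-V/def2-TZVP//B3LYP-D3(BJ)/def2-SVP in the gas phase, energies are told in free energy (harmonic, 1 atm) and a barrier is measured from the minimum at the reactant end of the path, save where something else is named. This step's numbers are for its boat transition state. The saddle point carries a single imaginary frequency of 344i cm-1, and the path runs in one stage. With the saddle point and the minima on both sides kept as optimised at B3LYP-D3(BJ)/def2-SVP, the barrier in free energy (harmonic, 1 atm) above the minimum at the reactant end of the path in the gas phase comes to 29.4 kcal/mol at B3LYP-D3(BJ)/def2-SVP, 38.3 kcal/mol at M06-2X/6-31G(d), 33.4 kcal/mol at PBE0-D3(BJ)/def2-SVP, 37.4 kcal/mol at ωB97X-D/def2-SVP and 36.1 kcal/mol at ωB97M-V/def2-TZVP. The blind forecast of 32.0 kcal/mol for the barrier in free energy (harmonic, 1 atm) above the minimum at the reactant end of the path at ωB97M-V/def2-TZVP//B3LYP-D3(BJ)/def2-SVP in the gas phase was 4.1 kcal/mol too low. The whole step comes with a -12.9 kcal/mol reaction energy between the minima at the two ends of the path, in free energy (harmonic, 1 atm) at ωB97M-V/def2-TZVP//B3LYP-D3(BJ)/def2-SVP in the gas phase.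

Now the two bonds that the drawing changes. The carbon-oxygen bond begins with O9-C2 at 1.43 Å at the reactant end of the path and reaches O9-C2 at 2.05 Å at the transition state. The forecast of 1.92 Å for O9-C2 was 0.13 Å too short, which counts as a hit. The new carbon-carbon bond ends with C4-C3 at 1.56 Å at the product end of the path, and the path passes through C4-C3 at 2.52 Å at the transition state. The forecast of 2.30 Å for C4-C3 was 0.22 Å too short.

Geometry alone leaves open how far the electrons have moved. Bond orders are Wiberg bond orders in the IAO basis and charges are IAO charges, at B3LYP-D3(BJ)/def2-SVP. The saddle point shows an O9-C2 bond order of 0.33 at the transition state and a C4-C3 bond order of 0.22. Around the ring the calculation has a C1-O9 bond order of 1.47 and a C2-C6 bond order of 1.44. Beside them stand a C4-C1 bond order of 1.43 and a C6-C3 bond order of 1.51. One end of the breaking bond shows O9 with a charge of -0.31 e at the reactant end of the path and O9 with a charge of -0.42 e at the transition state. The other end shows C2 with a charge of -0.04 e at the reactant end of the path and C2 with a charge of -0.14 e at the transition state. Measured against the whole path, O9-C2 stands at 64% of its change in bond order, and C4-C3 stands at 23% of its change in bond order. Across the pair, the two forming and breaking bonds have made 44% of their change in bond order on average.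

Where, then, does the saddle point stand on the path? The blind forecast that the transition state would be central holds: this is a central transition state.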